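In `O=[C:4]=[CH:3]F.CC(C)[CH:1]=[O:6]>>CC(C)[C@H:1]1[C@H:3](F)[C:4](=O)[O:6]1`, a fluorine atom sits on C3 and an isopropyl group on C1, and each of these two carbons also carries one hydrogen atom. The step drawn here, read from left to right, is a [2+2] cycloaddition of a ketene with a carbonyl compound to a beta-lactone.

The ketene `O=[C:4]=[CH:3]F` is a cumulated unit: C3 is doubly bonded to C4, and C4 is doubly bonded to a terminal oxygen atom. C3 carries the fluorine and a hydrogen, while C4 carries no substituent beyond these two neighbours. The aldehyde `CC(C)[CH:1]=[O:6]` has C1 doubly bonded to O6, with hydrogen and the isopropyl group as the other two substituents on C1. The branching carbon of the isopropyl group is attached directly to C1 and carries two methyl groups. O6 has C1 as its sole neighbour.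

Two bonds form, and each links one molecule to the other: C3-C1 joins the fluorine-bearing carbon of the ketene to the carbonyl carbon of the aldehyde, and C4-O6 joins the central ketene carbon to the aldehyde oxygen. C3-C4 drops to a single bond, and C1-O6 drops to a single bond. The terminal oxygen keeps its double bond to C4 on both sides of the arrow. The drawn structures name these four changes and leave their sequence open.

The product holds a new four-membered ring, a lactone. Its ring atoms are C1, C3, C4 and O6. C4 now bears O6 and the carbonyl oxygen, C3 bears C1 beside its fluorine and hydrogen, and C1 bears O6, C3, hydrogen and the isopropyl group, with C1 and C3 each drawn with a defined configuration.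

Both barriers count from the separated molecules, at B3LYP-D3(BJ)/def2-SVP in the gas phase, with geometries and harmonic frequencies of that level; in this class two molecules meet at the saddle point. Zero-point energy is what a molecule's vibrations keep at absolute zero; a barrier takes in its change from starting point to saddle point. In electronic energy 8.0 kcal/mol, with zero-point energy 9.8 kcal/mol: this reaction's correction comes to +1.8 kcal/mol. Over 380 counted reactions of the class: a median of +1.6 kcal/mol, +1.2 kcal/mol to +1.9 kcal/mol for four in five. A margin of 0.4 kcal/mol around the electronic barrier plus 1.6 kcal/mol took in at least four in five of these reactions: keep it for a further reaction. Here: 9.6 kcal/mol by the sum, 9.8 kcal/mol by the calculation: 0.2 kcal/mol apart, inside the margin.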